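`CO[c:4]1[cH:3][cH:5]o[cH:7]1.COC(=O)[CH:8]=[O:2]>>COC(=O)[C@H:8]1[C@@H:7]2O[C@@H:5]([CH:3]=[C:4]2OC)[O:2]1`

`CO[c:4]1[cH:3][cH:5]o[cH:7]1.C[CH:8]=[O:2]>>CO[C:4]1=[CH:3][C@H:5]2O[C@@H:7]1[C@@H:8](C)[O:2]2`

The pair shown is made of two reactions of a single class: from left to right as drawn, a hetero-Diels-Alder reaction of a diene with a heterodienophile each time.

Both reactions start from the same furan, with a methoxy group on C4, and in both it meets an aldehyde whose carbonyl carbon is C8 and whose carbonyl oxygen is O2. Each left-hand side holds two separate molecules; each right-hand side holds one, a bridged bicycle with C5 and C7 as bridgeheads. The bond changes are the same in the methoxycarbonyl member and the methyl member. Two new bonds appear: C7-C8 forms and C5-O2 forms. That closes a six-membered ring through C7, C8, O2, C5, C3 and C4, with the furan oxygen bridging C5 and C7. C8-O2 drops to a single bond. With the furan's double bonds drawn out, C7-C4 and C3-C5 each drop to a single bond, and C4-C3 rises to a double bond. No link between two atoms is lost outright. The one group that differs is the substituent on C8: a methoxycarbonyl group in the methoxycarbonyl member, a methyl group in the methyl member. On the left-hand side it sits on the carbonyl carbon C8, itself an atom whose bonds change; on the right-hand side it sits on the same C8, now a ring carbon next to C7 and O2.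

The same structures, those optimised at B3LYP-D3(BJ)/def2-SVP, are used at both levels; gas phase and electronic energy are common to the four reaction energies; for both members the reaction energy is taken between the separate, relaxed molecules of the two sides, right-hand side less left-hand side; two reaction energies within 1.0 kcal/mol of each other are too close to call; otherwise the more negative one is named as the lower.

For the reaction energy at B3LYP-D3(BJ)/def2-SVP the calculation returns -6.4 kcal/mol for the methoxycarbonyl member and 0.6 kcal/mol for the methyl member, so that the methoxycarbonyl member lies 7.0 kcal/mol lower.

At B3LYP-D3(BJ)/def2-TZVP, -1.5 kcal/mol is computed as the reaction energy of the methoxycarbonyl member, 4.7 kcal/mol as that of the methyl member; the difference comes to 6.2 kcal/mol, and the lower value belongs to the methoxycarbonyl member.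

On paper, the methyl member's reaction forwards and the methoxycarbonyl member's backwards add up to an exchange, whose energy is the methyl member's reaction energy less the methoxycarbonyl member's.

Between B3LYP-D3(BJ)/def2-SVP and B3LYP-D3(BJ)/def2-TZVP the shifts in reaction energy are +4.9 kcal/mol for the methoxycarbonyl member, +4.1 kcal/mol for the methyl member; with its sign, the difference is +7.0 kcal/mol before and +6.2 kcal/mol after the change, 0.8 kcal/mol apart.

The count for this class covers 527 pairs built from 530 reactions: a reaction energy shifts by 6.7 kcal/mol in the median, a difference by 0.4 kcal/mol (sizes only); eight in ten differences change by 1.0 kcal/mol at most; ranking is possible at B3LYP-D3(BJ)/def2-SVP for 381 pairs: at B3LYP-D3(BJ)/def2-TZVP the ranking comes out the same in 360, opposite in 2, too close to call in 19; this pair is part of that count.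

For one more pair from the class, estimate the difference at B3LYP-D3(BJ)/def2-TZVP by the one at B3LYP-D3(BJ)/def2-SVP; eight times out of ten the two lie within 1.0 kcal/mol; in 360 of the 381 ranked pairs the lower member stays the same; single reaction energies are shifted at least twice as much, 6.7 kcal/mol against 0.4 kcal/mol in the median; what is measured is the change of level, not the error of either level.

Carried over unchanged, this pair's difference would be off by 0.8 kcal/mol, within the 1.0 kcal/mol allowed; the ranking is the same both times: the methoxycarbonyl member lies lower at B3LYP-D3(BJ)/def2-SVP and at B3LYP-D3(BJ)/def2-TZVP.

How often such an estimate holds was counted on some computed cases of the class; for further cases it may hold less often.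

B3LYP-D3(BJ)/def2-TZVP puts the reaction energies too high: on the same geometries ωB97M-V/def2-TZVP gives -10.4 kcal/mol for the methoxycarbonyl member and -3.8 kcal/mol for the methyl member. In electronic energy the step for the methyl member is therefore downhill, not uphill.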